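`[CH:8]#[N+:4][O-:5].FC(F)(F)[C:2]#[N:9]`

Two bonds have to be made, C8-N9 and O5-C2, in `[CH:8]#[N+:4][O-:5].FC(F)(F)[C:2]#[N:9]>>FC(F)(F)[c:2]1[o:5][n:4][cH:8][n:9]1`.

As drawn, from left to right, this step is a 1,3-dipolar cycloaddition of a nitrile oxide to a nitrile.

Nothing has to be cut outright, and that is the plain thing to note when drawing the arrows. Start with the left-hand molecule, `[CH:8]#[N+:4][O-:5]`. Its carbon C8 carries one hydrogen and no other group, and it is joined to N4 by a triple bond. N4 has the formal positive charge, and O5, at the end of the chain, has the formal negative charge. The right-hand molecule, `[N:9]#[C:2]C(F)(F)F`, has its nitrile carbon C2 bearing a trifluoromethyl group, three fluorines on one carbon. N9 is the bare end of its triple bond, with no group on it.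

The chain C8, N4, O5 offers two ends, and the unit C2, N9 offers two ends to receive them, so a ring can close. The pairing as drawn is C8 to N9 and O5 to C2. With that pairing the groups land as follows in `FC(F)(F)[c:2]1[n:9][cH:8][n:4][o:5]1`, a five-membered ring running O5, C2, N9, C8, N4 and closing from N4 to O5. C2 stands between O5 and N9 and keeps the trifluoromethyl group, the one substituent on the ring. C8 stands between N9 and N4 and keeps its hydrogen.

For anyone planning a ring synthesis, the bookkeeping is this: the ring carbon with the hydrogen comes from the left-hand molecule, the ring carbon with the trifluoromethyl group from the right-hand one, N9 is the old nitrile nitrogen, and N4 and O5 are the old nitrile oxide pair.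

C8-N4 and N9-C2 are drawn as triple bonds on the left and as ring bonds on the right. N4 and O5 stay joined by a single line on both sides of the arrow, and the drawn charges on them are gone in the product. The carbon-fluorine bonds and the hydrogen on C8 stand outside the change as drawn. Both new bonds are made in the same step. At the saddle point of this step the reacting atoms form a ring of five atoms: C8, N4, O5, C2 and N9.

Counted from the complex of the two partners, the energies are electronic, at B3LYP-D3(BJ)/def2-SVP in the gas phase; how far a bond has come is measured by the share made of its change in Wiberg bond order from end to end of the path. The barrier comes to 15.9 kcal/mol, the reaction energy to -53.1 kcal/mol. At the saddle point C8-N9 measures 2.08 Å (bond order 0.31) and O5-C2 measures 2.15 Å (bond order 0.25). 23%: so far, on the mean, the two forming bonds have come at the saddle point; over 59 steps of the class, computed alike, the median is 21%, and the middle eight tenths run from 19% to 23%: this step lies at the upper edge of that span, within a point of its end. These steps split at their median reaction energy, -52.5 kcal/mol: the more downhill half has its saddle points at a median of 20%, the other half at 22%: in this class the bonds have come less far at the saddle points of the more downhill steps; this step is of the more downhill half. Beside two other classes computed alike, from the most downhill on, each with its median reaction energy and the median of how far the bonds have come at its saddle points: this step's class, 59 steps: -52.5 kcal/mol, 21%; a transfer of two hydrogens from an amine borane to an imine, 54 steps: -19.8 kcal/mol, 38%; an azide-tetrazole ring closure, 385 steps: +0.9 kcal/mol, 36%. On a next step of this step's class allow for 2 points to either side of the class's median: eight of ten or more of its steps lie within that; less far the more downhill that next step is. At the more reliable ωB97M-V/def2-TZVP the median reaction energy for the azide-tetrazole ring closure would be about -5 kcal/mol in place of +0.9 kcal/mol, so over half of the steps counted for it are downhill, not uphill.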